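`O=c1o[cH:5][cH:6][cH:8][c:1]1C(F)(F)F.c1coc([C:3]#[CH:4])n1>>O=C1O[C@@H:5]2[CH:6]=[CH:8][C@@:1]1(C(F)(F)F)[C:3](c1ncco1)=[CH:4]2`

`O=c1o[cH:5][cH:6][cH:8][c:1]1C(F)(F)F.CC(C)(C)[C:3]#[CH:4]>>CC(C)(C)[C:3]1=[CH:4][C@H:5]2OC(=O)[C@:1]1(C(F)(F)F)[CH:8]=[CH:6]2`

The two reactions shown share their class: either one, taken from left to right as drawn, is a Diels-Alder reaction of a 2-pyrone with an alkyne.

Both reactions have the same molecule on the left-hand side, `O=c1o[cH:5][cH:6][cH:8][c:1]1C(F)(F)F`, a six-membered cyclic ester with a trifluoromethyl group on its ring. Its ring carbons run C1, C8, C6, C5; C1 carries the trifluoromethyl group and is bonded to the carbonyl carbon, and C5 is bonded to the ring oxygen. Its partner on the left-hand side is a terminal alkyne, with C3 triple-bonded to C4 and a hydrogen on C4: `[CH:4]#[C:3]c1ncco1` in the oxazol-2-yl member and `[CH:4]#[C:3]C(C)(C)C` in the tert-butyl member. The right-hand side of each reaction holds one bicyclic molecule: `O=C1O[C@@H:5]2[CH:6]=[CH:8][C@@:1]1(C(F)(F)F)[C:3](c1ncco1)=[CH:4]2` in the oxazol-2-yl member and `CC(C)(C)[C:3]1=[CH:4][C@@H:5]2[CH:6]=[CH:8][C@@:1]1(C(F)(F)F)C(=O)O2` in the tert-butyl member. Two bonds are present there that the left-hand side lacks, C1-C3 and C5-C4. As drawn, no link between two atoms is gone. C1-C8 drops to a single bond, C6-C5 drops to a single bond, and C8-C6 rises to a double bond, while C3-C4, triple on the left-hand side, is double on the right-hand side. The one changed group is the substituent on C3. In the oxazol-2-yl member it is a five-membered ring, attached through the carbon between its oxygen and its nitrogen; in the tert-butyl member it is attached through a quaternary carbon. On both sides this group stands directly on an atom whose bonds change. On the left-hand side C3 carries it at the alkyne end opposite C4; on the right-hand side C3 carries it while bonded to C1, the carbon with the trifluoromethyl group, and doubly bonded to C4.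

Reaction energies are ranked with their signs, the more negative being the lower, and not ranked at 1.0 kcal/mol or less apart; structures are not part of the comparison: reactants and products are the gas-phase ones in both media; the level B3LYP-D3(BJ)/def2-SVP and electronic energy are common to the four reaction energies; right-hand side less left-hand side, taken between the separate, relaxed molecules of the two sides: that is either member's reaction energy.

The oxazol-2-yl member's reaction energy in the gas phase amounts to -37.4 kcal/mol, the tert-butyl member's to -31.2 kcal/mol: the oxazol-2-yl member is lower in reaction energy by 6.2 kcal/mol.

The oxazol-2-yl member has a reaction energy of -35.7 kcal/mol in a conductor-like polarizable continuum model of toluene, the tert-butyl member one of -29.5 kcal/mol: a difference of 6.2 kcal/mol, and the oxazol-2-yl member lies lower.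

Run the tert-butyl member's reaction forwards and the oxazol-2-yl member's backwards, on paper: the energy of that exchange is the tert-butyl member's reaction energy less the oxazol-2-yl member's.

The shifts from the gas phase to the conductor-like model of toluene are +1.7 kcal/mol (the oxazol-2-yl member) and +1.7 kcal/mol (the tert-butyl member): the difference stays at +6.2 kcal/mol, the same to the tenth.

The count for this class covers 533 pairs built from 315 reactions: one reaction energy shifts by 1.1 kcal/mol and a pair's difference by 0.3 kcal/mol (median sizes); in eight pairs out of ten the difference changes by 0.5 kcal/mol at most; ranking is possible in the gas phase for 414 pairs: in the conductor-like model of toluene the ranking comes out the same in 395, opposite in none, too close to call in 19; this pair was itself counted.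

For a pair of the class that was not counted, carry the difference in the gas phase over unchanged; eight times out of ten the difference in the conductor-like model of toluene lies within 0.5 kcal/mol of that; in 395 of the 414 ranked pairs the lower member stays the same; one reaction energy alone shifts by 1.1 kcal/mol in the median, at least double the 0.3 kcal/mol of a difference; whether the continuum model is right in itself, these counts do not say.

In this pair the difference is the same to the tenth at both settings, within the rule's 0.5 kcal/mol; the ranking is the same both times: the oxazol-2-yl member lies lower in the gas phase and in the conductor-like model of toluene.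

How often such an estimate holds was counted on some computed cases of the class; for further cases it may hold less often.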